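Which bonds have to be made and broken in `FC(F)[C:2]1=[CH:5][CH:6]=[CH:1][CH2:3][S:9]1>>FC(F)[C:2](/[CH:5]=[CH:6]\[CH:1]=[CH2:3])=[S:9]`?

S9-C3 is the one bond that has to break, and no new bond joins two atoms that were apart in the reactant. The step drawn here, read from left to right, is a six-electron ring opening of a 2H-thiopyran, in which the bond from sulfur to the saturated ring carbon breaks, to an open-chain thiocarbonyl compound with a cis middle double bond. The reactant, `FC(F)[C:2]1=[CH:5][CH:6]=[CH:1][CH2:3][S:9]1`, is a ring of six atoms that runs S9, C2, C5, C6, C1, C3 and back to S9. C2 bears the difluoromethyl group, and C3 is a methylene carbon with two hydrogens. On opening, C5-C2 drops to a single bond and C1-C6 drops to a single bond. S9-C2, C6-C5 and C3-C1 each rise to a double bond. The product, `[CH2:3]=[CH:1]/[CH:6]=[CH:5]\[C:2](=[S:9])C(F)F`, is an open chain in which S9 is a terminal thiocarbonyl sulfur on C2 and C3 is a methylene end on C1.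

In this class one molecule passes through the saddle point; its barriers here are measured from the reactant at its lowest located minimum, at B3LYP-D3(BJ)/def2-SVP, on that level's own geometries and harmonic frequencies, the gas ideal at 1 atm, 298.15 K. To the electronic barrier are added the changes in zero-point energy and thermal enthalpy and the entropy term, which is minus the temperature times the change in entropy. This step's correction, -2.2 kcal/mol, is the barrier in free energy, 23.3 kcal/mol, less the electronic barrier, 25.5 kcal/mol. -0.9 kcal/mol is the entropy term by itself: translation and nearly all rotation of the single molecule carry through to the saddle point unchanged. 290 steps of the class are counted: their median correction is -1.6 kcal/mol, and four of five run from -2.0 kcal/mol to -1.2 kcal/mol; this step's correction lies under that range. To estimate a further step of this class, take 1.6 kcal/mol off its electronic barrier and expect to be within 0.4 kcal/mol, as for at least four in five counted steps. On this step the rule predicts 23.9 kcal/mol, the calculation finds 23.3 kcal/mol, 0.6 kcal/mol away, outside the margin. On the same geometries the more reliable ωB97M-V/def2-TZVP gives this step an electronic barrier of 33.1 kcal/mol.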